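One reactant, two ways to rearrange it. The keto amide `C[C:9](=[O:6])[CH2:4][CH2:2][C:5](N)=O` carries a methyl ketone at one end of a two-carbon chain and a primary amide at the other, and both channels cut the amide carbon C5 loose from its methylene neighbour C2. What differs is where C5 is bonded in the product and what becomes of the chain.

In channel 2, written `C[C:9](C[CH2:2][C:5](N)=O)=[O:6]>>C[C:9]1([O:6][C:5](N)=O)C[CH2:2]1`, C5 is handed to the ketone oxygen. C5-O6 forms, C2-C5 breaks, and C9-C2 forms. The ketone carbon C9 now holds both methylene carbons, so a three-membered carbon ring closes, and C9-O6 drops to a single bond. The product `CC1(OC(N)=O)CC1` is a single molecule, a carbamate on a methyl-substituted cyclopropane.

In channel 1, written `C[C:9](=O)[CH2:4][CH2:2][C:5](N)=O>>[CH2:2]=[CH2:4].C[C:9](=O)[C:5](N)=O`, C5 is handed to the ketone carbon itself. C5-C9 forms, while C2-C5 breaks and C4-C9 breaks. The two methylene carbons are then bonded only to each other, and C2-C4 rises to a double bond. The products are ethylene, `C=C`, and the keto amide `CC(=O)C(N)=O` with its two carbonyl carbons joined directly.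

In each channel the reacting atoms form a ring of four atoms at the saddle point. The open questions are these. How stretched are the changing bonds in each of these rings? How far have they changed? How evenly do they change? And how high does each barrier stand?

Take the geometry of channel 2 as the opening picture. Its optimised saddle point has lengths of 1.82 Å for C9-C2 and 1.78 Å for C5-O6 and 2.06 Å for C2-C5 at the transition state of channel 2. A word on terms before any talk of progress: by bond order is meant the Wiberg bond order in the IAO basis, at B3LYP-D3(BJ)/def2-SVP on the data set's geometries. On that measure, the three forming and breaking bonds have made 49% of their change in bond order on average at the transition state of channel 2.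

Now the ring of channel 1, where carbon alone makes up the four corners. Here the saddle point shows lengths of 1.93 Å for C5-C9 and 2.26 Å for C2-C5 and 1.73 Å for C4-C9 at the transition state of channel 1. For the changing bonds of this ring, the three forming and breaking bonds have made 55% of their change in bond order on average. Do the two breaking bonds stand at the same stage? In the calculation, C2-C5 is further along than C4-C9 at the transition state of channel 1. And against the new bond, at the transition state of channel 1, C4-C9 is less advanced than C5-C9.

Where do the two saddle points sit between reactant and product? By the computed bond orders, the transition state is central in both channels. On how evenly the bonds of each ring change, the synchronicity at the transition state of channel 2, 0.88, is larger than that at the transition state of channel 1, 0.80.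

With both pictures in hand, the energies can be asked for. The convention comes before them: energies are given in electronic energy at B3LYP-D3/TZVP in the gas phase, unless something else is named, and a barrier is counted from the reactant as the data set optimised it on its own. The energies are the RGD1 data set's own, at B3LYP-D3/TZVP; the set assigned each saddle point to its reaction with a trained classifier and reports no path followed from any of them at a DFT level; bond orders and charges are ours, at B3LYP-D3(BJ)/def2-SVP on the data set's geometries.

What does each product side come to against the reactant? The comparison is that the reaction energy in electronic energy at B3LYP-D3/TZVP in the gas phase (between the molecules of the two sides, each as the data set optimised it on its own) on channel 1, 28.2 kcal/mol, is higher than that on channel 2, 21.5 kcal/mol.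

That leaves the heights of the two saddle points. Set side by side, going from channel 1 to channel 2 raises the barrier in electronic energy at B3LYP-D3/TZVP in the gas phase (above the reactant as the data set optimised it on its own) by 6.6 kcal/mol, from 86.1 kcal/mol to 92.7 kcal/mol. As the verdict on the fork, channel 1 has the lower barrier of the two channels told here.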